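What strikes the eye at once in `CC(C)(C)[C@@H:1]([CH2:2][SiH2:6]C)[F:3]>>C[SiH2:6][F:3].CC(C)(C)[CH:1]=[CH2:2]` is a fluorine on C1 and a silicon on the adjacent C2. The step drawn here, read from left to right, is a four-centre beta-elimination of a 2-substituted ethylsilane. Read off the drawing, Si6-F3 forms, Si6-C2 and C1-F3 break, and C1-C2 rises to a double bond. C1 also carries a tert-butyl group, and Si6 carries a methyl group and two hydrogens.

The forecaster pictured the change passing through a single cyclic arrangement of C1, C2, Si6 and F3. The forecaster reasoned that the strength of the silicon-fluorine bond and the new carbon-carbon pi bond should give the step a strong driving force. Against that would stand the intrinsic cost of reorganising four centres at once. The forecaster argued that silicon would tolerate an expanding coordination sphere. Fluorine could then begin to bond to Si6 at an early stage, and that contact should lower the cost of the arrangement. The silicon on C2 was thought to support positive charge developing at C1, and the tert-butyl group should add to that support. The C1-F3 bond should therefore be stretched well beyond its normal length at the transition state, and the Si6-F3 contact should still be long and only partly formed. The forecaster judged that these two distances would be alike. The forecaster concluded that balancing driving force against reorganisation would give one definite figure for the barrier and a transition state central overall.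

Along the computed route, the path runs in one stage. The carbon-fluorine bond is the natural place to begin, and the optimised structures have C1-F3 measuring 1.41 Å at the reactant end of the path and C1-F3 measuring 1.96 Å at the transition state. The forecast of 2.05 Å for C1-F3 was 0.09 Å too long, which counts as a hit. The new silicon-fluorine bond offers two reference points, Si6-F3 measuring 1.64 Å at the product end of the path and Si6-F3 measuring 1.87 Å at the transition state. For this distance, the forecast of 2.05 Å for Si6-F3 was 0.18 Å too long. The remaining drawn change concerns the silicon-carbon bond, with Si6-C2 measuring 1.90 Å at the reactant end of the path and Si6-C2 measuring 2.12 Å at the transition state.

How far each bond has come is the next question, and here charges are IAO charges and bond orders are Wiberg bond orders in the IAO basis, at B3LYP-D3(BJ)/def2-SVP. The three drawn bonds carry a bond order of 0.36 for Si6-F3 at the transition state, a bond order of 0.52 for Si6-C2 and a bond order of 0.27 for C1-F3. The carbon-carbon link between the two departure points shows a bond order of 1.35 for C2-C1. Expressed as progress, Si6-F3 has covered 52% of the way to its product bond order. For the two breaking bonds, Si6-C2 has covered 42% of the way to its product bond order, and C1-F3 has covered 68% of the way to its product bond order. At the transition state, Si6-C2 is less advanced than C1-F3. Across the whole set, the three forming and breaking bonds have made 54% of their change in bond order on average at the transition state, and the calculation gives a synchronicity of 0.87 at the transition state. As to the position along the path, the blind forecast that the transition state would be central holds: the transition state is central.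

The two atoms of the new bond also differ in their charges. Fluorine carries a charge of -0.34 e on F3 at the reactant end of the path and a charge of -0.53 e on F3 at the transition state. Silicon carries a charge of 0.80 e on Si6 at the reactant end of the path and a charge of 0.94 e on Si6 at the transition state.

The energies come at the end of this account. Unless something else is named, barriers are counted from the minimum at the reactant end of the path and given in electronic energy, in the gas phase, at ωB97M-V/def2-TZVP//B3LYP-D3(BJ)/def2-SVP. The step as a whole comes to a -16.8 kcal/mol reaction energy between the minima at the two ends of the path, in electronic energy at ωB97M-V/def2-TZVP//B3LYP-D3(BJ)/def2-SVP in the gas phase. A surrounding medium enters next. The barrier, counted from the reactant at its lowest located minimum, falls by 2.5 kcal/mol on the way from the gas phase into the SMD (solvation model based on density) continuum model of acetonitrile, at B3LYP-D3(BJ)/def2-SVP, in electronic energy. The barrier, counted from the reactant at its lowest located minimum, falls by 1.1 kcal/mol on the way from the gas phase into the SMD (solvation model based on density) continuum model of toluene, at B3LYP-D3(BJ)/def2-SVP, in electronic energy. The height of the barrier itself remains to be stated. Keeping the structures of the saddle point and of the minima on both sides as B3LYP-D3(BJ)/def2-SVP gave them, the barrier in electronic energy above the minimum at the reactant end of the path in the gas phase is 33.9 kcal/mol at B3LYP-D3(BJ)/def2-SVP, 36.3 kcal/mol at PBE0-D3(BJ)/def2-SVP, 37.9 kcal/mol at ωB97X-D/def2-SVP, 34.3 kcal/mol at ωB97X-D/def2-TZVP and 31.7 kcal/mol at ωB97M-V/def2-TZVP. The blind forecast of 31.0 kcal/mol for the barrier in electronic energy above the minimum at the reactant end of the path at ωB97M-V/def2-TZVP//B3LYP-D3(BJ)/def2-SVP in the gas phase was 0.7 kcal/mol too low, which counts as a hit.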